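How far does one group on a nitrogen atom reach into a ring closure?

The ethyl member is drawn as `CC/[N+:9]([O-:5])=[CH:4]/c1ccccc1.[CH2:2]=[S:6]>>CC[N:9]1[O:5][CH2:2][S:6][C@H:4]1c1ccccc1`, and the allyl member as `C=CC/[N+:9]([O-:5])=[CH:4]/c1ccccc1.[CH2:2]=[S:6]>>C=CC[N:9]1[O:5][CH2:2][S:6][C@H:4]1c1ccccc1`. In both, C4-S6 and O5-C2 form in the same step, C4-N9 drops to a single bond, and S6-C2 drops to a single bond. The product carries a five-membered ring.

Only the group on N9 differs, ethyl in one member and allyl in the other. N9 keeps the same three neighbours on both sides of the arrow. It stands next to C4 and O5, the two atoms of that molecule that each gain a new bond. The group itself is attached to neither of those two atoms.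

What does this group do to the barrier? The level is ωB97M-V/def2-TZVP//B3LYP-D3(BJ)/def2-SVP in the gas phase, the energies are given in electronic energy and a barrier is counted from the separated molecules, unless something else is named. For this pair, from the ethyl member to the allyl member the barrier in electronic energy above the separated molecules at ωB97M-V/def2-TZVP//B3LYP-D3(BJ)/def2-SVP in the gas phase goes down by 1.4 kcal/mol, from -2.8 kcal/mol to -4.2 kcal/mol.

And the transition states themselves, where do they stand on the path? Charges are IAO charges and bond orders are Wiberg bond orders in the IAO basis, at B3LYP-D3(BJ)/def2-SVP. In the calculation, the transition state is early in both members.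

C4 is bonded to N9, and the new bond at C4 is C4-S6. O5 is bonded to N9 as well, and the new bond at O5 is O5-C2. How far has each of these two bonds come in each member, what charge sits on the four atoms that join, and how evenly do the bonds change? The two members are about the same in the mean share of their change in bond order that the two forming bonds have made, the charge on C4, the charge on O5, the charge on S6, the charge on C2 and the synchronicity, all at the transition state.

Where does the step end, with the ring closed? The reaction energy in electronic energy between the separate, relaxed molecules of the two sides at ωB97M-V/def2-TZVP//B3LYP-D3(BJ)/def2-SVP in the gas phase for the ethyl member, -30.7 kcal/mol, is higher than that for the allyl member, -31.8 kcal/mol.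

And what barriers come from the calculation that produced the geometries? The barrier in electronic energy above the separated molecules at B3LYP-D3(BJ)/def2-SVP in the gas phase for the allyl member, -8.1 kcal/mol, is lower than that for the ethyl member, -6.3 kcal/mol.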